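In `CC(C)=[C:2](O)[C:5]([OH:8])=[CH2:4]` two enol units are joined through the C2-C5 single bond. C2 bears a hydroxyl group and is doubly bonded to a carbon that carries two methyl groups. C5 bears the hydroxyl oxygen O8 and is doubly bonded to the terminal methylene carbon C4. In the product `[H]/[O+:8]=[C-:5]/[CH2:4][C:2](O)=C(C)C` the methylene carbon C4 stands between C2 and C5. The new bond C2-C4 forms, and the old link C2-C5 breaks. C5 is left with two neighbours only, C4 and O8, and it is drawn with a negative formal charge next to a positive one on O8, which keeps its hydrogen. The bond C5-C4, drawn double in the reactant, drops to a single bond, and C5-O8, drawn single in the reactant, rises to a double bond. The whole change is a shift of the substituted vinyl carbon C2 from C5 to the neighbouring C4. At the saddle point C2, C4 and C5 form a three-membered ring, and the bond C5-O8 lies outside it. The dimethyl-substituted double bond and the hydroxyl group on C2 are drawn the same on both sides.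

How high is the saddle point of such a shift, and what does each level of theory give for it on the same set of structures? For the energies, the level is B3LYP-D3(BJ)/def2-SVP in the gas phase and the energies are given in electronic energy, unless something else is named; a barrier is counted from the minimum at the reactant end of the path. In the calculation, keeping the structures of the saddle point and of the minima on both sides as B3LYP-D3(BJ)/def2-SVP gave them, the barrier in electronic energy above the minimum at the reactant end of the path in the gas phase is 66.3 kcal/mol at B3LYP-D3(BJ)/def2-SVP, 66.0 kcal/mol at M06-2X/def2-TZVP and 66.1 kcal/mol at ωB97M-V/def2-TZVP.

How does the product minimum lie against the reactant minimum? The geometry's own level gives a reaction energy of 46.6 kcal/mol in electronic energy between the minima at the two ends of the path at B3LYP-D3(BJ)/def2-SVP in the gas phase. The single points yield a reaction energy of 45.8 kcal/mol in electronic energy between the minima at the two ends of the path at M06-2X/def2-TZVP//B3LYP-D3(BJ)/def2-SVP in the gas phase. The third level returns a reaction energy of 43.5 kcal/mol in electronic energy between the minima at the two ends of the path at ωB97M-V/def2-TZVP//B3LYP-D3(BJ)/def2-SVP in the gas phase.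

What remains is the shift of the barrier against the geometry's own level. For the saddle point of this step, going from B3LYP-D3(BJ)/def2-SVP to M06-2X/def2-TZVP//B3LYP-D3(BJ)/def2-SVP, in electronic energy in the gas phase, moves the barrier, counted from the minimum at the reactant end of the path, by 0.3 kcal/mol, which counts as about the same. In turn, going from B3LYP-D3(BJ)/def2-SVP to ωB97M-V/def2-TZVP//B3LYP-D3(BJ)/def2-SVP, in electronic energy in the gas phase, moves the barrier, counted from the minimum at the reactant end of the path, by 0.2 kcal/mol, which counts as about the same.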